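Start with the drawn reaction: `C1CC1[NH2+:6][BH3-:7].C/[N:2]=[CH:8]/CCC#N>>C1CC1[NH:6][BH2:7].C[NH:2][CH2:8]CCC#N`. On the left, N6 carries a cyclopropyl ring, two hydrogens (one of them H6) and the boron B7, and B7 carries three hydrogens (one of them H7). N6 bears a formal plus charge and B7 a formal minus charge. In the other molecule a methyl group sits on N2, and N2 is double-bonded to C8. C8 carries one hydrogen and a chain of two methylene groups that ends in a cyano group. As drawn, from left to right, this step is a transfer of two hydrogens from an amine borane to an imine. Two bonds form, H6-N2 and H7-C8, and two break, H6-N6 and B7-H7, and C8-N2 drops to a single bond.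

From these structures the forecaster reasoned that H7 would travel to C8 as a hydride while H6 would travel to N2 as a proton, in one cyclic arrangement. It reasoned that no charged intermediate would need to be built up. The forecaster thought the cyclopropyl group on N6 would make H6 slightly more acidic. The forecaster judged that the methyl group on N2 would leave that nitrogen a reasonable proton acceptor. The cyano group was thought to activate C8 marginally. The forecaster concluded that this ordered arrangement should ease the barrier. It also expected the reaction energy to be clearly downhill from the separated molecules, since the nitrogen lone pair of the product would donate into the empty boron orbital.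

How high is the climb? The level is ωB97M-V/def2-TZVP//B3LYP-D3(BJ)/def2-SVP in the gas phase, the energies are given in electronic energy and a barrier is counted from the separated molecules, unless something else is named. The calculation arrives at a 14.6 kcal/mol barrier at ωB97M-V/def2-TZVP//B3LYP-D3(BJ)/def2-SVP in the gas phase, in electronic energy, above the separated molecules. The blind forecast of 18.0 kcal/mol for the barrier in electronic energy above the separated molecules at ωB97M-V/def2-TZVP//B3LYP-D3(BJ)/def2-SVP in the gas phase was 3.4 kcal/mol too high.

Now the same structures under other methods. On the geometries optimised at B3LYP-D3(BJ)/def2-SVP, the saddle point's and those of the minima on both sides, the barrier in electronic energy above the separated molecules in the gas phase comes to 7.4 kcal/mol at B3LYP-D3(BJ)/def2-SVP, 4.9 kcal/mol at PBE0-D3(BJ)/def2-SVP, 12.0 kcal/mol at ωB97X-D/6-311+G(d,p), 12.9 kcal/mol at ωB97X-D/def2-TZVP and 14.6 kcal/mol at ωB97M-V/def2-TZVP. Taking the shifts one at a time, going from B3LYP-D3(BJ)/def2-SVP to PBE0-D3(BJ)/def2-SVP//B3LYP-D3(BJ)/def2-SVP, in electronic energy in the gas phase, lowers the barrier, counted from the separated molecules, by 2.5 kcal/mol. Next, going from B3LYP-D3(BJ)/def2-SVP to ωB97X-D/6-311+G(d,p)//B3LYP-D3(BJ)/def2-SVP, in electronic energy in the gas phase, raises the barrier, counted from the separated molecules, by 4.6 kcal/mol, and going from B3LYP-D3(BJ)/def2-SVP to ωB97X-D/def2-TZVP//B3LYP-D3(BJ)/def2-SVP, in electronic energy in the gas phase, raises the barrier, counted from the separated molecules, by 5.5 kcal/mol.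

The continuum solvents come last. For toluene, going from the gas phase to a conductor-like polarizable continuum model of toluene at B3LYP-D3(BJ)/def2-SVP, in electronic energy, raises the barrier, counted from the separated molecules, by 3.7 kcal/mol, and going from the gas phase to the SMD (solvation model based on density) continuum model of toluene at B3LYP-D3(BJ)/def2-SVP, in electronic energy, raises the barrier, counted from the separated molecules, by 3.8 kcal/mol. For acetonitrile, going from the gas phase to a conductor-like polarizable continuum model of acetonitrile at B3LYP-D3(BJ)/def2-SVP, in electronic energy, raises the barrier, counted from the separated molecules, by 7.0 kcal/mol, and going from the gas phase to the SMD (solvation model based on density) continuum model of acetonitrile at B3LYP-D3(BJ)/def2-SVP, in electronic energy, raises the barrier, counted from the separated molecules, by 7.4 kcal/mol.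

What remains is where the step leads. The path ends with a reaction energy of -20.0 kcal/mol at ωB97M-V/def2-TZVP//B3LYP-D3(BJ)/def2-SVP in the gas phase, in electronic energy, between the minima at the two ends of the path. The starting method shows a reaction energy of -18.5 kcal/mol at B3LYP-D3(BJ)/def2-SVP in the gas phase, in electronic energy, between the minima at the two ends of the path. The separated species show a reaction energy of -27.2 kcal/mol at ωB97M-V/def2-TZVP//B3LYP-D3(BJ)/def2-SVP in the gas phase, in electronic energy, between the separate, relaxed molecules of the two sides. The blind forecast of -28.0 kcal/mol for the reaction energy in electronic energy between the separate, relaxed molecules of the two sides at ωB97M-V/def2-TZVP//B3LYP-D3(BJ)/def2-SVP in the gas phase was 0.8 kcal/mol too low, which counts as a hit.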